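`C=C[C:5]#[N+:2][O-:8].c1csc([CH:1]=[O:7])c1`

Look at the ring of five atoms in which the bonds change: C5, N2, O8, C1 and O7. Three of them come from one molecule and two from the other, so let us write the step out in full: `C=C[C:5]#[N+:2][O-:8].c1csc([CH:1]=[O:7])c1>>C=C[C:5]1=[N:2][O:8][C@@H:1](c2cccs2)[O:7]1`. As drawn, from left to right, this step is a 1,3-dipolar cycloaddition of a nitrile oxide to a carbonyl group.

Now read the drawing atom by atom, as you would at the board. On the left, C5 carries the vinyl group and is triple-bonded to N2. N2 bears a formal positive charge, and O8, attached to it, bears a formal negative charge. In the other molecule, C1 is the carbonyl carbon: it holds a hydrogen and the sulfur-containing ring, and it is double-bonded to O7. Two bonds form, C5-O7 and O8-C1. On the right, C5-N2 is drawn as a double bond, and O7-C1 drops to a single bond. Go around the new ring in the drawing of the product: C5 to N2, N2 to O8, O8 to C1, C1 to O7, and O7 back to C5. The vinyl group stands on C5 on both sides of the arrow, and the sulfur-containing ring stands on C1 on both sides.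

You need two conventions for the walk along the path. Unless something else is named, an energy here is an electronic energy at B3LYP-D3(BJ)/def2-SVP in the gas phase and a barrier is counted from the complex of the two partners. Bond orders are Wiberg bond orders in the IAO basis.

Keep your eye on the two pairs of atoms that have to join, C5 with O7 and O8 with C1. 1% of the way along the stretch of the path in which the bonds change, the electronic energy at B3LYP-D3(BJ)/def2-SVP in the gas phase lies 7.8 kcal/mol above the complex of the two partners; C5-O7 measures 2.40 Å (bond order 0.04), O8-C1 measures 2.52 Å (0.06).

Where does the transition state lie? 40% of the stretch of the path in which the bonds change lies before the transition state.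

How high is the barrier? You are looking at a barrier that comes to 18.4 kcal/mol above the complex of the two partners, in electronic energy at B3LYP-D3(BJ)/def2-SVP in the gas phase. Beside it stands a barrier that comes to 19.0 kcal/mol above the complex of the two partners, in electronic energy at ωB97M-V/def2-TZVP//B3LYP-D3(BJ)/def2-SVP in the gas phase.

And how far have the two forming bonds come at that saddle point? At the transition state the two forming bonds stand, on average, at 31% of their change in bond order; under 40% counts as early and over 60% as late, so it is early; the per cent of the stretch measures something else, the place on the way.

The path has a single stage.

What do you find for C5-O7 and O8-C1 further along the stretch? 98% of the way along the stretch of the path in which the bonds change, the electronic energy at B3LYP-D3(BJ)/def2-SVP in the gas phase lies 15.4 kcal/mol below the complex of the two partners; C5-O7 measures 1.38 Å (bond order 1.00), O8-C1 measures 1.53 Å (0.86). At 98% of that stretch the path is not yet at its end: the energy there lies 3.0 kcal/mol above the minimum at the product end of the path. The step as a whole comes out with a -18.4 kcal/mol reaction energy between the minima at the two ends of the path, in electronic energy at B3LYP-D3(BJ)/def2-SVP in the gas phase. With the geometries unchanged, a better level, ωB97M-V/def2-TZVP, gives this step a reaction energy of -30.0 kcal/mol.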